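How far does the barrier of this step depend on the kind of calculation behind it, and what should I allow for on the next step of its class?

Let us begin with the groups on the reacting atoms in the reaction as drawn: `O=[C:1]1[CH2:5][C@@:8](c2ccccc2)(c2ccc(F)cc2)[O:2]1>>O=[C:1]=[O:2].Fc1ccc([C:8](c2ccccc2)=[CH2:5])cc1`. C8 carries two aryl groups, a phenyl group and a para-fluorophenyl group, and it is a stereocentre. C5, its neighbour, is a methylene carbon with two hydrogens and no other substituent. C1 is a carbonyl carbon: it bears an exocyclic oxygen through a double bond, and its two other bonds go to C5 and to O2. O2 carries nothing beyond its bonds to C1 and C8. These four atoms, C1, C5, C8 and O2, make up a four-membered ring. The step drawn here, read from left to right, is a loss of carbon dioxide from a beta-lactone ([2+2] cycloreversion to an alkene).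

Now walk round that ring. Two bonds break, C5-C1 and C8-O2, and they are opposite edges of the ring. The two other ring bonds stay in place: C5-C8 rises to a double bond, and O2-C1 rises to a double bond. The ring therefore comes apart into two molecules. One of them is `O=[C:1]=[O:2]`, in which C1 now bears two double bonds, one to O2 and one to the oxygen that was the carbonyl oxygen. The other is `[CH2:5]=[C:8](c1ccccc1)c1ccc(F)cc1`, whose new feature is the C5-C8 double bond: C8 bears its two aryl groups and is no longer a stereocentre, and C5 is a terminal methylene carbon.

The geometries come from B3LYP-D3(BJ)/def2-SVP; the barriers, electronic energies in the gas phase, count from the reactant at its lowest located minimum. This step's barrier is 26.6 kcal/mol at B3LYP-D3(BJ)/def2-SVP and 34.0 kcal/mol at ωB97M-V/def2-TZVP: it moves by +7.4 kcal/mol. Eight of ten of the 166 steps of its class computed alike show a move between +4.3 kcal/mol and +8.0 kcal/mol, with a median of +6.4 kcal/mol: this step lies inside that span. Add the class's median to a barrier at B3LYP-D3(BJ)/def2-SVP: in eight of ten or more of these steps the sum lay within 2.1 kcal/mol of the barrier at ωB97M-V/def2-TZVP; on a next step of the class allow for as much. For this step the sum is 33.0 kcal/mol and the barrier at ωB97M-V/def2-TZVP 34.0 kcal/mol: 1.0 kcal/mol apart, within the allowance.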